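Here is the step on the board, and I want you to read it slowly: `O=C(c1ccccc1)OC[C@@]1([c:1]2[cH:10][c:2]([O:8][C:9](C)([CH:11]=[CH2:5])C)c(C=O)c[c:3]2OC(C(C)C)=O)OC1>>C(OC(c1ccccc1)=O)[C@@]1([C:1]2[C@@H:10]([C:2](C(C=O)=C[C:3]=2OC(C(C)C)=O)=[O:8])[CH2:5][CH:11]=[C:9](C)C)OC1`. The forecaster thought that giving up the benzene ring should cost energy. You have the same drawing, so what can you read off it? O8 links the ring carbon C2 to C9, and C9 bears two methyl groups and the vinyl group made of C11 and C5. C10 is the ring carbon next to C2 that carries a hydrogen. In the product, C10 is bonded to C5, O8 is a carbonyl oxygen on C2, C9 is double-bonded to C11, and C5-C11 has dropped to a single bond. So C5-C10 forms and C9-O8 breaks. The reaction is the Claisen rearrangement of an allyl aryl ether.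

What would the substituents do to the barrier? The forecaster reasoned that the two methyl groups on C9 should bring it down. It argued that a tertiary, allyl-stabilised C9 should weaken the carbon-oxygen bond. The formyl group beside the ether oxygen was expected to help that oxygen accept electron density. The forecaster concluded that the barrier should lie clearly under what the loss of the ring alone would cost.

And the transition state? The forecaster pictured it as dissociative in character. It expected C9-O8 to stretch strongly, with breaking ahead of bond formation. It expected C5-C10 to be long because the ring should resist giving up its benzene character.

Now turn to the calculation. The source of both energies and geometries is OrbMol v2, which is a neural network potential. Barriers count from the minimum at the start of the path, as gas-phase electronic energy, unless said otherwise. What is the balance of the step? For that you have an 8.6 kcal/mol reaction energy between the path's two minima. And how high is the climb? The computation finds a barrier of 33.2 kcal/mol. The blind forecast of 30.0 kcal/mol for the barrier lies 3.2 kcal/mol under the calculated value. The path was followed from one initial conformer.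

Next, look inside the saddle point. GFN2-xTB supplied the bond orders, of Wiberg's kind. Around the ring you find a bond order of 1.18 for C2-C10 at the saddle, a bond order of 1.27 for C10-C1 and a bond order of 1.45 for C1-C3. Outside the ring you find a bond order of 1.48 for O8-C2, a bond order of 1.41 for C11-C9 and a bond order of 1.49 for C5-C11.

What about the new bond? In the product you measure off C5-C10 at 1.57 Å at the path's product end. The saddle point shows a bond order of 0.32 for C5-C10 in the transition state and C5-C10 at 2.19 Å at the saddle. The forecast of 2.45 Å for C5-C10 is 0.26 Å longer than the calculated value.

That leaves the bond that breaks. In the reactant you have C9-O8 measuring 1.46 Å at the start of the path. The saddle point shows a bond order of 0.22 for C9-O8 at the saddle point and C9-O8 at 2.19 Å in the transition structure. The guess of 2.40 Å for C9-O8 is 0.21 Å longer than the calculated value. The potential aims to copy ωB97M-V with def2-TZVPD. A shift fitted to DFT on related steps lowered the energy of the saddle point by three tenths of a kcal/mol.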